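Start with what you can read off the drawing: `C=C(c1ccc(Cl)cc1)/[CH:3]=[CH:4]\[CH:1]=[CH:6]/[CH3:5]>>C=C(c1ccc(Cl)cc1)[CH2:3]/[CH:4]=[CH:1]\[CH:6]=[CH2:5]`. What sits on the reacting atoms? C5 is a methyl end, and H5 is one of its hydrogens. C3, at the far end of the chain, carries a carbon that bears the chlorophenyl group and a methylene end. Between them stand C4, C1 and C6, each with one hydrogen. What must change? H5-C5 breaks and H5-C3 forms. C5-C6 rises to a double bond, C1-C4 rises to a double bond, C6-C1 drops to a single bond and C4-C3 drops to a single bond.

The step drawn here, read from left to right, is a [1,5]-sigmatropic hydrogen shift.

What would you expect from the structures alone? The forecaster reasoned that the intrinsic cost of the shift would set the barrier. It assumed that the arrangement of the chain would add no penalty. The forecaster expected the aryl-bearing alkene on C3 to give only a weak lowering below the plain-hydrocarbon value. And the two ends of the step? The forecaster reasoned that the product would lose conjugation and alkene substitution, and that both losses should cost energy. It expected the methyl end of the reactant to give some of that back. The forecaster concluded that the step would run mildly uphill.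

Now you need a convention for the energies: what follows is electronic energy at ωB97M-V/def2-TZVP on geometries from B3LYP-D3(BJ)/def2-SVP in the gas phase wherever nothing else is named, with each barrier counted from the reactant at its lowest located minimum. How high is the saddle point? The calculation places it at a barrier in electronic energy above the reactant at its lowest located minimum at ωB97M-V/def2-TZVP//B3LYP-D3(BJ)/def2-SVP in the gas phase that comes to 39.9 kcal/mol.

The blind forecast of 34.0 kcal/mol for the barrier in electronic energy above the reactant at its lowest located minimum at ωB97M-V/def2-TZVP//B3LYP-D3(BJ)/def2-SVP in the gas phase was 5.9 kcal/mol too low.

What happens on the same geometries with other methods? With the saddle point and the minima on both sides kept as optimised at B3LYP-D3(BJ)/def2-SVP, the barrier in electronic energy above the reactant at its lowest located minimum in the gas phase comes to 37.8 kcal/mol at B3LYP-D3(BJ)/def2-SVP, 41.2 kcal/mol at B3LYP/6-31G(d), 38.9 kcal/mol at ωB97X-D/def2-SVP and 39.9 kcal/mol at ωB97M-V/def2-TZVP. Take the one method with the widest step away from the geometry's own. Going from B3LYP-D3(BJ)/def2-SVP to B3LYP/6-31G(d)//B3LYP-D3(BJ)/def2-SVP, in electronic energy in the gas phase, raises the barrier, counted from the reactant at its lowest located minimum, by 3.4 kcal/mol.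

What does a surrounding continuum do? Going from the gas phase to a conductor-like polarizable continuum model of acetonitrile at B3LYP-D3(BJ)/def2-SVP, in electronic energy, moves the barrier, counted from the reactant at its lowest located minimum, by 0.3 kcal/mol, which counts as about the same. Going from the gas phase to the SMD (solvation model based on density) continuum model of acetonitrile at B3LYP-D3(BJ)/def2-SVP, in electronic energy, moves the barrier, counted from the reactant at its lowest located minimum, by 0.4 kcal/mol, which counts as about the same. The remaining two models come next. Going from the gas phase to a conductor-like polarizable continuum model of toluene at B3LYP-D3(BJ)/def2-SVP, in electronic energy, moves the barrier, counted from the reactant at its lowest located minimum, by 0.2 kcal/mol, which counts as about the same. Going from the gas phase to the SMD (solvation model based on density) continuum model of toluene at B3LYP-D3(BJ)/def2-SVP, in electronic energy, moves the barrier, counted from the reactant at its lowest located minimum, by 0.2 kcal/mol, which counts as about the same.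

Where does the step lead? The path ends with a 2.4 kcal/mol reaction energy in electronic energy between the minima at the two ends of the path at ωB97M-V/def2-TZVP//B3LYP-D3(BJ)/def2-SVP in the gas phase. The same path also carries a 4.0 kcal/mol reaction energy in electronic energy between the minima at the two ends of the path at B3LYP-D3(BJ)/def2-SVP in the gas phase. The calculation also assigns a 2.4 kcal/mol reaction energy in electronic energy between the separate, relaxed molecules of the two sides at ωB97M-V/def2-TZVP//B3LYP-D3(BJ)/def2-SVP in the gas phase.

The blind forecast of 4.0 kcal/mol for the reaction energy in electronic energy between the separate, relaxed molecules of the two sides at ωB97M-V/def2-TZVP//B3LYP-D3(BJ)/def2-SVP in the gas phase was 1.6 kcal/mol too high, which counts as a hit.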